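`CC(C)/[CH:1]=[S+:4]/[O-:6].CCO[C:2](C)=[CH2:9]`

Two bonds have to be made in this reaction, C1-C9 and O6-C2: `CC(C)/[CH:1]=[S+:4]/[O-:6].CCO[C:2](C)=[CH2:9]>>CCO[C@@:2]1(C)[O:6][S:4][C@@H:1](C(C)C)[CH2:9]1`. C1-S4 drops to a single bond, and C9-C2 drops to a single bond as well. S4-O6 is drawn as a single line on both sides.

Read the partners atom by atom. In `CC(C)/[CH:1]=[S+:4]/[O-:6]`, C1 carries an isopropyl group and one hydrogen and is double-bonded to S4, and S4 carries O6; S4 bears the formal positive charge and O6 the formal negative one. In `[CH2:9]=[C:2](C)OCC`, C2 carries a methyl group and an ethoxy group and is double-bonded to C9, a methylene end. C1 is joined to C9 and O6 to C2 in the drawn product `CCO[C@:2]1(C)[CH2:9][C@H:1](C(C)C)[S:4][O:6]1`, so a ring of five atoms closes: C1, C9, C2, O6 and S4. S4 stands in that ring between C1 and O6, and both formal charges are gone. The isopropyl group on C1 stays outside the ring, and so do the methyl and ethoxy groups on C2. C1 and C2 are stereocentres in the drawn product.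

The step drawn here, read from left to right, is a 1,3-dipolar cycloaddition of a sulfine (a thiocarbonyl oxide) to an alkene.

The bond orders are of Wiberg's kind, in the IAO basis. The level is B3LYP-D3(BJ)/def2-SVP in the gas phase and the energies are given in electronic energy, unless something else is named; a barrier is counted from the complex of the two partners.

The atoms to look at are C1 with C9, and O6 with C2. 3% into the stretch of the path in which the bonds change, the electronic energy at B3LYP-D3(BJ)/def2-SVP in the gas phase stands at 4.4 kcal/mol above the complex of the two partners; C1-C9 is 2.64 Å long (bond order 0.09), O6-C2 is 2.91 Å long (0.03).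

Where does the transition state lie? The transition state comes at 34% of the stretch of the path in which the bonds change.

How high is that saddle point? Its height is a barrier of 10.2 kcal/mol in electronic energy above the complex of the two partners at B3LYP-D3(BJ)/def2-SVP in the gas phase. Beside it stands a barrier of 17.3 kcal/mol in electronic energy above the complex of the two partners at ωB97M-V/def2-TZVP//B3LYP-D3(BJ)/def2-SVP in the gas phase.

How far have the bond changes come at that saddle point? Judged by how far the bond changes have come, the transition state is early.

Which of the two new bonds has come further there? C1-C9 is further along than O6-C2 at the transition state.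

And do the two new bonds change together or one after the other? Along the path O6-C2 lags behind C1-C9. Along the path the bonds change in one stage.

At which places is each of them half changed? C1-C9 is half changed at 37% of the stretch of the path in which the bonds change, and O6-C2 is half changed at 70% of that stretch.

How do C1-C9 and O6-C2 stand once the transition state is passed? 50% into the stretch of the path in which the bonds change, the electronic energy at B3LYP-D3(BJ)/def2-SVP in the gas phase stands at 5.2 kcal/mol above the complex of the two partners; C1-C9 is 1.79 Å long (bond order 0.77), O6-C2 is 2.46 Å long (0.28).

At 50% of that stretch the path is not yet at its end: the energy there lies 45.9 kcal/mol above the minimum at the product end of the path. The step has a reaction energy in electronic energy between the minima at the two ends of the path at B3LYP-D3(BJ)/def2-SVP in the gas phase that comes to -40.7 kcal/mol. The def2-SVP basis is too small for the bonds of oxidised sulfur. With the geometries unchanged, a better level, ωB97M-V/def2-TZVP, gives this step a reaction energy of -36.1 kcal/mol.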